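Which groups sit on and next to the reacting atoms? The two molecules as drawn give the answer: `C[C:10](=[O:6])[C:3](CC#N)=[C:5]=[O:2].C[C:8](C(F)(F)F)=[O:9]>>C[C:10]1=[C:3](CC#N)[C:5](=[O:2])[O:9][C@@:8](C)(C(F)(F)F)[O:6]1`. The step drawn here, read from left to right, is a [4+2] cycloaddition of an alpha-oxoketene with a carbonyl compound to a 1,3-dioxin-4-one.

What does `C[C:10](=[O:6])[C:3](=[C:5]=[O:2])CC#N` carry? C10 bears a methyl group and a double bond to O6, and a single bond joins it to C3. C3 bears a cyanomethyl group, a methylene carrying the cyano group, and a double bond to C5. C5 is the ketene carbon: it holds a double bond to O2 and no further group. The chain O6, C10, C3, C5 is the four-atom part of the reaction.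

What does `C[C:8](=[O:9])C(F)(F)F` bring? Its C8 bears a methyl group and a trifluoromethyl group, and a double bond joins C8 to O9. These two atoms are the two-atom part. The methyl groups, the cyanomethyl group and the trifluoromethyl group are the same on both sides of the arrow.

Which bonds are new? Two bonds form between the molecules: O6-C8 forms at one end of the chain, and C5-O9 forms at the other.

Which bonds change order? C8-O9 drops to a single bond. O6-C10 drops to a single bond, and C3-C5 drops to a single bond as well. C10-C3 rises to a double bond, with the methyl group still on C10 and the cyanomethyl group still on C3.

What is new in `C[C:10]1=[C:3](CC#N)[C:5](=[O:2])[O:9][C@@:8](C)(C(F)(F)F)[O:6]1`? A six-membered ring of four carbon atoms and two oxygen atoms. C8 now bears two ring oxygens beside its methyl and trifluoromethyl groups, and it is a stereocentre as drawn.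

Gas phase, electronic energies, barriers from the complex of the two partners; the geometries come from B3LYP-D3(BJ)/def2-SVP. Counted from the separated molecules this step's barrier at B3LYP/def2-SVP is 8.0 kcal/mol: the two first bind to a complex 2.3 kcal/mol below them, and it is from that complex that the climb to the saddle point starts; so the barriers here count from it. The depth of the complex is no sharp number here: in a double-zeta basis close partners borrow each other's basis functions, and that lowers both the complex and the transition state by a few kcal/mol against the separated molecules.

10.3 kcal/mol at B3LYP/def2-SVP, 9.2 kcal/mol at B3LYP-D3(BJ)/def2-SVP: this step's barrier moves by -1.1 kcal/mol between the two. The class's own record, 248 steps computed alike: a median move of -0.7 kcal/mol, eight of ten from -1.7 kcal/mol to +1.4 kcal/mol: this step lies inside that span. Add the class's median to a barrier at B3LYP/def2-SVP: in eight of ten or more of these steps the sum lay within 2.1 kcal/mol of the barrier at B3LYP-D3(BJ)/def2-SVP; on a next step of the class allow for as much. For this step the sum is 9.6 kcal/mol and the barrier at B3LYP-D3(BJ)/def2-SVP 9.2 kcal/mol: 0.4 kcal/mol apart, within the allowance; taken as it is, the barrier at B3LYP/def2-SVP misses that at B3LYP-D3(BJ)/def2-SVP by 1.1 kcal/mol; this step is itself among the 248 steps counted.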